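What can be read off the drawings before any calculation? Both reactants, `C[C:6]1=[CH:3][O:7][C@@H:8]1C1OCCO1` and `C[C:6]1=[CH:3][O:7][C@@H:8]1OC(C)(C)C`, are four-membered rings with one ring oxygen and one ring double bond. In each, a methyl group sits on C6 and a hydrogen on C3. The change stands on C8, an atom of the bond that breaks: the dioxolanyl group is attached there through a carbon, the tert-butoxy group through an oxygen.

What has to happen? O7-C8 breaks, O7-C3 rises to a double bond, C6-C8 rises to a double bond, and C3-C6 drops to a single bond. The rings open to `C/C(C=O)=C\C1OCCO1` and `C/C(C=O)=C\OC(C)(C)C`.

What could be foretold from that alone? The forecaster reasoned that C8 would turn electron-poor in the transition region as the electron pair of the breaking bond drifted toward O7. A lone pair of the tert-butoxy oxygen should feed that centre, and it should already weaken O7-C8 in the reactant. The oxygens of the dioxolanyl group would stand away from C8 and would withdraw electrons inductively. The forecaster concluded that the tert-butoxy member would have the lower barrier, and it guessed a size for the gap.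

The footing of every energy here: barriers are counted from the reactant at its lowest located minimum; unless something else is named they are given in electronic energy, in the gas phase, at ωB97M-V/def2-TZVP//B3LYP-D3(BJ)/def2-SVP. On the order of the two members, the blind forecast that the tert-butoxy member would have the lower barrier holds: the barrier in electronic energy above the reactant at its lowest located minimum at ωB97M-V/def2-TZVP//B3LYP-D3(BJ)/def2-SVP in the gas phase for the tert-butoxy member, 14.2 kcal/mol, is lower than that for the 1,3-dioxolan-2-yl member, 29.2 kcal/mol. The blind forecast of 5.0 kcal/mol for the gap by which the tert-butoxy member would lie below the other, both barriers taken in electronic energy above the reactant at its lowest located minimum at ωB97M-V/def2-TZVP//B3LYP-D3(BJ)/def2-SVP in the gas phase, came out 10.0 kcal/mol too small. Across the change on C8, the barrier in electronic energy above the reactant at its lowest located minimum at ωB97M-V/def2-TZVP//B3LYP-D3(BJ)/def2-SVP in the gas phase of the 1,3-dioxolan-2-yl member lies 15.0 kcal/mol above that of the tert-butoxy member.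

A barrier is one number at one point of the path, and a sceptic wants to look at that point. What has to be known is the state of the breaking bond in each transition state. By bond order is meant the Wiberg bond order in the IAO basis, at B3LYP-D3(BJ)/def2-SVP. The bond to ask about is O7-C8. In the calculation, the share of its change in bond order that O7-C8 has made at the transition state of the tert-butoxy member, 52%, is larger than that at the transition state of the 1,3-dioxolan-2-yl member, 46%.

Where does each saddle point stand between reactant and product? In the computed structures, the transition state is central in both members.

Then the end of the step: how much energy lies between each opened chain and its ring? The reaction energy in electronic energy between the separate, relaxed molecules of the two sides at ωB97M-V/def2-TZVP//B3LYP-D3(BJ)/def2-SVP in the gas phase for the 1,3-dioxolan-2-yl member, -20.2 kcal/mol, is higher than that for the tert-butoxy member, -27.3 kcal/mol.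

One question remains: does the order of the two barriers rest on one method? The barrier in electronic energy above the reactant at its lowest located minimum at B3LYP-D3(BJ)/def2-SVP in the gas phase for the tert-butoxy member, 11.3 kcal/mol, is lower than that for the 1,3-dioxolan-2-yl member, 26.2 kcal/mol.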